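`CC[C:1](C)=[N+:8]=[N-:9].C[CH:6]=[CH2:2]`

Two bonds have to be made in this step, C1-C6 and N9-C2, and none is broken outright. The partners are `CC[C:1](C)=[N+:8]=[N-:9]`, in which C1 carries an ethyl and a methyl group and is joined through N8 to the terminal N9, and `[CH2:2]=[CH:6]C`, in which C6 bears a methyl group and C2 is the methylene end. In the drawn structures C1-N8 drops to a single bond and C6-C2 drops to a single bond, and the product `CC[C@]1(C)N=NC[C@@H]1C` is a five-membered heterocycle. At the saddle point the reacting atoms form a ring of five atoms.

How high does this saddle point lie? And how does the answer depend on what is counted as the barrier? A convention is needed to begin with: barriers are counted from the separated molecules; unless something else is named they are given in electronic energy, in the gas phase, at ωB97M-V/def2-TZVP//B3LYP-D3(BJ)/def2-SVP. Under that convention the calculation gives a 14.6 kcal/mol barrier in electronic energy above the separated molecules at ωB97M-V/def2-TZVP//B3LYP-D3(BJ)/def2-SVP in the gas phase.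

The kind of energy is varied next. Zero-point energy comes in as a separate step: going from electronic energy to electronic energy with zero-point energy at B3LYP-D3(BJ)/def2-SVP in the gas phase raises the barrier, counted from the separated molecules, by 1.7 kcal/mol. For the thermal terms, going from electronic energy to enthalpy at B3LYP-D3(BJ)/def2-SVP in the gas phase moves the barrier, counted from the separated molecules, by 0.8 kcal/mol, which counts as about the same. The harmonic free energy is another matter: going from electronic energy to free energy (harmonic, 1 atm) at B3LYP-D3(BJ)/def2-SVP in the gas phase raises the barrier, counted from the separated molecules, by 14.9 kcal/mol. The treatment of low modes after Grimme places the entropy of each vibration between that of a harmonic oscillator and that of a free rotor, the softer the vibration the closer to the rotor, while zero-point energy and enthalpy remain harmonic. With it, the computed result is a 29.5 kcal/mol barrier in free energy (low modes after Grimme, 1 atm) above the separated molecules at ωB97M-V/def2-TZVP//B3LYP-D3(BJ)/def2-SVP in the gas phase. With the other standard state, the same treatment yields a 27.6 kcal/mol barrier in free energy (low modes after Grimme, 1 M) above the separated molecules at ωB97M-V/def2-TZVP//B3LYP-D3(BJ)/def2-SVP in the gas phase.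

What do other levels of theory make of the same structures? Set side by side, on the geometries optimised at B3LYP-D3(BJ)/def2-SVP, the saddle point's and those of the minima on both sides, the barrier in electronic energy above the separated molecules in the gas phase comes to 11.2 kcal/mol at B3LYP-D3(BJ)/def2-SVP, 18.0 kcal/mol at B3LYP/6-31G(d), 13.5 kcal/mol at M06-2X/6-311+G(d,p), 12.4 kcal/mol at PBE0-D3(BJ)/def2-TZVP and 14.6 kcal/mol at ωB97M-V/def2-TZVP. Against the geometry's own level, in electronic energy in the gas phase, the change from B3LYP-D3(BJ)/def2-SVP to B3LYP/6-31G(d)//B3LYP-D3(BJ)/def2-SVP raises the barrier, counted from the separated molecules, by 6.8 kcal/mol. Likewise, in electronic energy in the gas phase, the change from B3LYP-D3(BJ)/def2-SVP to M06-2X/6-311+G(d,p)//B3LYP-D3(BJ)/def2-SVP raises the barrier, counted from the separated molecules, by 2.3 kcal/mol. Finally among the levels, in electronic energy in the gas phase, the change from B3LYP-D3(BJ)/def2-SVP to PBE0-D3(BJ)/def2-TZVP//B3LYP-D3(BJ)/def2-SVP raises the barrier, counted from the separated molecules, by 1.2 kcal/mol.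

The medium remains, treated by continuum models of two solvents. For acetonitrile, going from the gas phase to the SMD (solvation model based on density) continuum model of acetonitrile at B3LYP-D3(BJ)/def2-SVP, in electronic energy, moves the barrier, counted from the separated molecules, by 0.5 kcal/mol, which counts as about the same. For toluene, going from the gas phase to the SMD (solvation model based on density) continuum model of toluene at B3LYP-D3(BJ)/def2-SVP, in electronic energy, moves the barrier, counted from the separated molecules, by 0.7 kcal/mol, which counts as about the same.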